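I start with what hangs on the reacting atoms in `CCO/[CH:4]=[CH:2]/[CH2:8][O:7][C:5](N(C)C)=[CH2:9]`. C5 carries a dimethylamino group, the oxygen O7 and the terminal methylene C9. O7 is tied to the methylene C8. C8 leads on to C2, and C2 to C4. C4 bears an ethoxy group. That makes a chain of six atoms: C9, C5, O7, C8, C2, C4.

Now the bonds. C9-C4 forms. O7-C8 breaks. C5-O7 rises to a double bond, and C8-C2 rises to a double bond. C9-C5 drops to a single bond, and C2-C4 drops to a single bond. The product is `CCO[C@@H:4]([CH2:9][C:5](N(C)C)=[O:7])[CH:2]=[CH2:8]`, an amide with a vinyl group on the carbon that keeps the ethoxy group. At the transition state the reacting atoms form a ring of six atoms, a chair.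

How high is the climb? The forecaster reasoned that the dimethylamino group on C5 makes C9 strongly nucleophilic, and that this should push the barrier below that of a plain allyl vinyl ether rearrangement. It reasoned that the ethoxy group should steady positive character at C4 as the carbon-oxygen bond gives way, which would help as well. The forecaster thought the two groups sit apart in the chair.

How much energy comes out? The forecaster expected the new amide carbonyl to be the main driving force. It reasoned that trading a carbon-oxygen single bond for a carbon-carbon single bond should add to that. Against this, the forecaster thought that the ethoxy group's conjugation with the alkene would be lost, and that a terminal alkene should be worth less than an internal one.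

Now I need a convention: barriers are counted from the reactant at its lowest located minimum; unless something else is named they are given in electronic energy, in the gas phase, at ωB97M-V/def2-TZVP//B3LYP-D3(BJ)/def2-SVP. The saddle point stands at a barrier in electronic energy above the reactant at its lowest located minimum at ωB97M-V/def2-TZVP//B3LYP-D3(BJ)/def2-SVP in the gas phase that comes to 25.3 kcal/mol. On that height, the blind forecast of 24.0 kcal/mol for the barrier in electronic energy above the reactant at its lowest located minimum at ωB97M-V/def2-TZVP//B3LYP-D3(BJ)/def2-SVP in the gas phase lies 1.3 kcal/mol under the calculated value and counts as a hit.

I move through the kinds of energy one at a time. Zero-point energy comes next: going from electronic energy to electronic energy with zero-point energy at B3LYP-D3(BJ)/def2-SVP in the gas phase lowers the barrier, counted from the reactant at its lowest located minimum, by 1.3 kcal/mol. Then the thermal terms. The enthalpy of activation is the enthalpy of the transition state minus that of the reactant, meaning electronic energy plus zero-point and thermal contributions. For this step, going from electronic energy to enthalpy at B3LYP-D3(BJ)/def2-SVP in the gas phase lowers the barrier, counted from the reactant at its lowest located minimum, by 1.7 kcal/mol. With the free energy, going from electronic energy to free energy (harmonic, 1 atm) at B3LYP-D3(BJ)/def2-SVP in the gas phase moves the barrier, counted from the reactant at its lowest located minimum, by 0.1 kcal/mol, which counts as about the same. Treating the low modes with care, I arrive at a barrier in free energy (low modes after Grimme, 1 atm) above the reactant at its lowest located minimum at ωB97M-V/def2-TZVP//B3LYP-D3(BJ)/def2-SVP in the gas phase that comes to 24.8 kcal/mol. The other standard state leaves me with a barrier in free energy (low modes after Grimme, 1 M) above the reactant at its lowest located minimum at ωB97M-V/def2-TZVP//B3LYP-D3(BJ)/def2-SVP in the gas phase that comes to 24.8 kcal/mol.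

That leaves the two ends of the step. The blind forecast of -27.0 kcal/mol for the reaction energy in electronic energy between the separate, relaxed molecules of the two sides at ωB97M-V/def2-TZVP//B3LYP-D3(BJ)/def2-SVP in the gas phase lies 3.0 kcal/mol over the calculated value.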